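What happens when `C=CC=C` meets `C=CC(N)=O`, and how high is the barrier on the endo path and on the exo path?

That is a good question, and the drawings take us a fair way before any calculation is needed. Start with what sits on the reacting atoms. In `NC(=O)[CH:8]=[CH2:4]` the amide group stands on C8, and C4, the other alkene carbon, is a bare methylene end. In `[CH2:5]=[CH:2][CH:3]=[CH2:7]` the two ends, C5 and C7, are methylene ends as well, and C2 and C3 between them carry one hydrogen each.

Now join the ends. Two bonds form: C5-C4 and C7-C8. C2-C3 rises to a double bond. C5-C2, C3-C7 and C4-C8 all drop to a single bond. So a ring of six atoms closes, and the amide group stays on C8.

Where, then, is the fork? The list of bonds is the same on both paths. They differ in where the amide group sits at the transition state, under the diene (endo) or away from it (exo). The endo path is drawn ending in `NC(=O)[C@H:8]1[CH2:7][CH:3]=[CH:2][CH2:5][CH2:4]1` and the exo path in `NC(=O)[C@@H:8]1[CH2:7][CH:3]=[CH:2][CH2:5][CH2:4]1`, but these two drawings are mirror images, and each path gives both. At the transition state of each path the reacting atoms form a ring of six atoms, with the diene s-cis.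

What would one guess from the structures alone? The forecaster reasoned that both paths would use the s-cis diene and differ only in where the amide group sits. The forecaster judged that any extra contact between the amide and the diene would be small, and that any penalty from the unsubstituted diene would be small too. The forecaster expected that the two barriers would come out about the same.

Now for the energies: barriers are counted from the separated molecules; unless something else is named they are given in electronic energy, in the gas phase, at ωB97M-V/def2-TZVP//B3LYP-D3(BJ)/def2-SVP. The blind forecast that the two barriers would come out about the same holds: the barrier in electronic energy above the separated molecules at ωB97M-V/def2-TZVP//B3LYP-D3(BJ)/def2-SVP in the gas phase on the endo path, 17.8 kcal/mol, and that on the exo path, 17.3 kcal/mol, are about the same.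

For the gap itself, the barrier in electronic energy above the separated molecules at ωB97M-V/def2-TZVP//B3LYP-D3(BJ)/def2-SVP in the gas phase of the exo path and that of the endo path lie 0.5 kcal/mol apart, which counts as about the same. The exo path and the endo path lie too close to name a winner.

Next, let us look at the transition states themselves. Before we ask how far the bonds have come, we need a yardstick: bond orders are Wiberg bond orders in the IAO basis, at B3LYP-D3(BJ)/def2-SVP. Across the pair, the two paths are about the same in the C5-C4 distance, the C7-C8 distance, the mean share of their change in bond order that the two forming bonds have made and the synchronicity, all at the transition state. On the endo path, C5-C4 at the endo transition state, 2.14 Å, is shorter than C7-C8, 2.41 Å. On the exo path, C7-C8 at the exo transition state, 2.42 Å, is longer than C5-C4, 2.12 Å. As to the place of the saddle point along the way, the transition state is early in both paths.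

At the end of each path stands its product, and the reaction energy in electronic energy between the separate, relaxed molecules of the two sides at ωB97M-V/def2-TZVP//B3LYP-D3(BJ)/def2-SVP in the gas phase on the endo path, -46.7 kcal/mol, and that on the exo path, -46.7 kcal/mol, are about the same.

A second pair of barriers is there to compare, and the barrier in electronic energy above the separated molecules at B3LYP-D3(BJ)/def2-SVP in the gas phase on the endo path, 11.4 kcal/mol, and that on the exo path, 11.0 kcal/mol, are about the same.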